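`COC(=O)[C:10]1=[C:8](C(=O)C(F)(F)F)[N:6](C)[C:9](=[O:4])[C:1]1=[O:3]`

The bonds to look at are N6-C9 and C9-C1 in `COC(=O)[C:10]1=[C:8](C(=O)C(F)(F)F)[N:6](C)[C:9](=[O:4])[C:1]1=[O:3]>>COC(=O)[C:10](/[C:8](C(=O)C(F)(F)F)=[N:6]/C)=[C:1]=[O:3].[C-:9]#[O+:4]`. Both break, and no new bond forms between atoms that were apart. The reactant carries a five-membered ring of N6, C8, C10, C1 and C9. C9 holds O4 and C1 holds O3, each as a carbonyl group, while N6 bears a methyl group, C8 the trifluoroacetyl group and C10 the ester group. C9 stands between N6 and C1, so cutting its two ring bonds releases C9 and O4 as carbon monoxide. In the open chain left behind, N6-C8 rises to a double bond, C10-C8 drops to a single bond and C1-C10 rises to a double bond, while in the carbon monoxide C9-O4 rises to a triple bond. As drawn, from left to right, this step is a loss of carbon monoxide from a pyrrole-2,3-dione to an imidoylketene.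

For anyone planning around this step, the height of the barrier is the thing to ask about. The saddle point and the minima on both sides were optimised at B3LYP-D3(BJ)/def2-SVP, and every other level here is a single point on those structures. How high is the barrier at each level? How far apart do those numbers lie? What follows is electronic energy at B3LYP-D3(BJ)/def2-SVP in the gas phase wherever nothing else is named, with each barrier counted from the reactant at its lowest located minimum. The ring faces a 39.9 kcal/mol barrier in electronic energy above the reactant at its lowest located minimum at B3LYP-D3(BJ)/def2-SVP in the gas phase. The first single point gives the step a 47.7 kcal/mol barrier in electronic energy above the reactant at its lowest located minimum at PBE0-D3(BJ)/def2-SVP//B3LYP-D3(BJ)/def2-SVP in the gas phase. The second gives it a 37.2 kcal/mol barrier in electronic energy above the reactant at its lowest located minimum at ωB97M-V/def2-TZVP//B3LYP-D3(BJ)/def2-SVP in the gas phase.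

Now the two ends of the step, with the ring on one side and the open chain and carbon monoxide on the other. Here the calculation gives a reaction energy in electronic energy between the separate, relaxed molecules of the two sides at B3LYP-D3(BJ)/def2-SVP in the gas phase that comes to 35.6 kcal/mol. The first single point has a reaction energy in electronic energy between the separate, relaxed molecules of the two sides at PBE0-D3(BJ)/def2-SVP//B3LYP-D3(BJ)/def2-SVP in the gas phase that comes to 44.5 kcal/mol. The second has a reaction energy in electronic energy between the separate, relaxed molecules of the two sides at ωB97M-V/def2-TZVP//B3LYP-D3(BJ)/def2-SVP in the gas phase that comes to 24.9 kcal/mol.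

Back to the barrier, and to the gap between each single point and the level of the structures. Set against B3LYP-D3(BJ)/def2-SVP, PBE0-D3(BJ)/def2-SVP//B3LYP-D3(BJ)/def2-SVP raises the barrier, counted from the reactant at its lowest located minimum, by 7.8 kcal/mol, both in electronic energy in the gas phase. For the second single point, set against B3LYP-D3(BJ)/def2-SVP, ωB97M-V/def2-TZVP//B3LYP-D3(BJ)/def2-SVP lowers the barrier, counted from the reactant at its lowest located minimum, by 2.7 kcal/mol, both in electronic energy in the gas phase.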